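`O=C(c1cccc([C:2]#[N+:9][S-:5])c1)C(F)(F)F.Br[C:3]#[CH:1]`

C2-C3 and S5-C1 are the two bonds that have to be made in `O=C(c1cccc([C:2]#[N+:9][S-:5])c1)C(F)(F)F.Br[C:3]#[CH:1]>>O=C(c1cccc(-[c:2]2[n:9][s:5][cH:1][c:3]2Br)c1)C(F)(F)F`. Nothing has to be broken outright. The larger molecule is a benzene ring with two groups on it, set meta to one another. One group is a ketone carbonyl that carries a trifluoromethyl group on its far side. The other is the reacting chain of three atoms: C2, attached directly to the benzene ring, is drawn triple-bonded to N9, and N9, with a formal positive charge, is bonded to S5, which has a formal negative charge and no other neighbour. The smaller molecule is bromoacetylene, two carbons joined by a triple bond, with C3 carrying the bromine and C1 carrying the hydrogen. C2-N9 and C3-C1, each drawn triple in the reactants, end up as bonds of a new ring, no longer triple. That ring has five atoms: C2, N9, S5, C1 and C3. In it, C2 bears the benzene ring, C3 the bromine, C1 the hydrogen, and S5 now has two ring neighbours and no formal charge.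

The numbers of 37 reactions of our own computing, each, as drawn, a 1,3-dipolar cycloaddition of a nitrile sulfide to an alkyne, stand together on a card (a summary in numbers, counted over reactions of one class) of this reaction's class; these reactions all pair a nitrile sulfide with a terminal alkyne; where a reaction has more than one path, the card counts the one that bonds the substituted carbon of the alkyne to the carbon end of the dipole. The level is ωB97M-V/def2-TZVP//B3LYP-D3(BJ)/def2-SVP in the gas phase, the energies are electronic, and a barrier counts from the separated molecules. From 10.7 kcal/mol to 12.5 kcal/mol run the middle eight tenths of the card's barriers; the median of all is 11.8 kcal/mol. Estimating each member by the median of all the others gives a mean absolute error of 0.6 kcal/mol, and 100% of the members come out within two kcal/mol. The card's estimate for this reaction, made without it, comes to 11.8 kcal/mol. Computed for this reaction itself, the barrier is 10.4 kcal/mol. Against the card's middle eight tenths this barrier lies under the span's lower end. The estimate is 1.4 kcal/mol too high; this miss is larger than the card's mean error, 0.6 kcal/mol. At the saddle point, for C2-C3 eight of ten of the card's reactions have 2.38 Å to 2.40 Å, the card estimates 2.38 Å, and the calculation gives 2.40 Å; for S5-C1 eight of ten of the card's reactions have 2.66 Å to 2.68 Å, the card estimates 2.67 Å, and the calculation gives 2.68 Å.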